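Which bonds change in `C[C@H](c1ccc(F)cc1)[CH:6]=[O+:4][BH3-:1]>>C[C@H](c1ccc(F)cc1)[CH2:6][O:4][BH2:1]`, and what does the calculation say about its barrier?

Let us take it slowly: H1-C6 has to be made and B1-H1 has to be broken. As drawn, from left to right, this step is a hydride shift from boron to carbon in the Lewis adduct of a borane and a carbonyl compound. Start with the left side of the drawing. B1 carries three hydrogens, H1 among them, and a formal negative charge. It is bonded to O4, which carries a formal positive charge and is joined by a double bond to C6. C6 bears one hydrogen of its own and one carbon neighbour, a stereocentre drawn with a defined configuration. That stereocentre carries a hydrogen, a methyl group and a benzene ring with a fluorine para to the point of attachment. Now read the right side. H1 passes from B1 to C6, and C6 then holds two hydrogens. C6-O4 drops to a single bond. B1 has three neighbours on this side: O4 and two hydrogens. The product is neutral, with a formal charge on neither B1 nor O4.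

Every structure stays as optimised in the gas phase; a solvent model changes the energy alone; the barriers told here are electronic energies, all at B3LYP-D3(BJ)/def2-SVP; as its zero a barrier has the reactant at its lowest located minimum. This step has a barrier of 18.6 kcal/mol in a conductor-like polarizable continuum model of acetonitrile and one of 19.0 kcal/mol in the SMD (solvation model based on density) continuum model of acetonitrile: a change of +0.4 kcal/mol. Among the steps counted for the class, 257 in all, eight of ten shifts lie from +0.3 kcal/mol to +0.8 kcal/mol, around a median of +0.6 kcal/mol; this step, itself counted, lies within that span. Where a further step of this class comes in, its barrier in the conductor-like model of acetonitrile plus 0.6 kcal/mol stands for the one in the SMD model of acetonitrile; the margin that goes with the estimate is 0.3 kcal/mol, the span's greatest distance from the median; what the margin covers is the shift's spread among the counted steps, not a model's error. For the step at hand, 18.6 kcal/mol plus 0.6 kcal/mol gives 19.2 kcal/mol, while the SMD model of acetonitrile gives 19.0 kcal/mol; the gap, 0.2 kcal/mol, lies inside the margin; had nothing been added, 0.4 kcal/mol would lie between the two.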